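What do two kinds of calculation give for the barrier of this step, and what should I allow for on a next step of its class?

Let us start with the groups that sit on the reacting atoms in the drawing: `Fc1ccc([C:5]#[N+:7][O-:2])cc1.Br[C:6]#[CH:8]>>Fc1ccc(-[c:5]2[n:7][o:2][cH:8][c:6]2Br)cc1`. As drawn, from left to right, this step is a 1,3-dipolar cycloaddition of a nitrile oxide to an alkyne. In the nitrile oxide `[O-:2][N+:7]#[C:5]c1ccc(F)cc1`, C5 carries a phenyl ring with a fluorine para to it, and a triple bond joins C5 to N7. N7 bears the formal positive charge and is bonded to O2, which bears the formal negative charge. The alkyne `[CH:8]#[C:6]Br` is bromoacetylene: its triple bond is C6-C8, with a bromine on C6 and a hydrogen on C8. Two bonds form. C5-C6 joins the nitrile oxide carbon to the alkyne carbon that bears bromine, and O2-C8 joins the oxygen to the alkyne carbon that bears hydrogen. These two bonds close a neutral isoxazole with a ring of five atoms, `Fc1ccc(-[c:5]2[n:7][o:2][cH:8][c:6]2Br)cc1`, where C5-N7 and C6-C8 are ring bonds in place of triple bonds and C6, with its bromine, stands beside C5, with its fluorophenyl ring.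

The geometries come from B3LYP-D3(BJ)/def2-SVP; the barriers, electronic energies in the gas phase, count from the separated molecules. This step's barrier reads 18.2 kcal/mol at B3LYP/def2-SVP and 11.2 kcal/mol at B3LYP-D3(BJ)/def2-SVP, a move by -7.0 kcal/mol. Its class, 138 steps computed alike, has a median of -6.9 kcal/mol for that change, with eight of ten from -8.5 kcal/mol to -5.2 kcal/mol: this step lies inside that span. For a next step of this class computed alike: add the class's median to the barrier at B3LYP/def2-SVP and allow for 1.7 kcal/mol: in eight of ten or more of these steps the sum lay that near the barrier at B3LYP-D3(BJ)/def2-SVP. With nothing added this step's barriers at B3LYP/def2-SVP and at B3LYP-D3(BJ)/def2-SVP lie 7.0 kcal/mol apart; with the median added the sum reads 11.3 kcal/mol and misses by 0.1 kcal/mol: within the allowance. This step is not among the 138 steps counted.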